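Look at the step as drawn, all of you, and begin with the groups at the reacting atoms: `[CH2:5]=[O+:4][O-:6].C1COC(C[OH:7])O1>>C1COC(C[O:7][CH2:5][O:4][OH:6])O1`. What do you see on the left-hand molecule, `[CH2:5]=[O+:4][O-:6]`? C5 is a methylene end: it carries two hydrogens, and its one heavy neighbour is O4. You find C5 drawn double-bonded to O4, and O4 bears the formal plus charge. O6 is singly bonded to O4 and bears the formal minus charge. This molecule has three heavy atoms in a chain, and it has no carbon substituent at either end.

Now take the partner, `C1COC(C[OH:7])O1`. Which atom reacts here? It is the hydroxyl oxygen O7, which holds H7 and a methylene group. That methylene group is attached to a ring carbon, and this ring carbon bears one hydrogen and two ring oxygens. Count the ring for yourself: it has five atoms, three carbons and two oxygens. None of its atoms is labelled in the drawing, and the two carbons opposite the methylene-bearing carbon are plain methylene groups.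

As drawn, from left to right, this step is a gas-phase addition of the O-H bond of a single water or alcohol molecule across a carbonyl oxide.

What must change, then, to get from these two molecules to `C1COC(C[O:7][CH2:5][O:4][OH:6])O1`? Two bonds form and one breaks. Look at carbon C5 and oxygen O7: the new bond C5-O7 forms. Look at O7 and H7: the bond O7-H7 breaks. The same hydrogen H7 ends up on the far oxygen of the chain, where the new bond O6-H7 forms. In the same step, C5-O4 drops to a single bond.

What does the product look like at these atoms? C5 keeps its two hydrogens and now bears two oxygens, O7 and O4. O4 sits between C5 and O6, and O6 carries the former H7, which makes the end of the chain a hydroperoxide group. Both formal charges are gone, and the product is drawn neutral. Read along the finished chain and you pass from the ring carbon through its methylene group to O7, C5, O4, O6 and H7. The ring keeps all its bonds as drawn.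

How far a bond has come means the share that it has made of its change in Wiberg bond order between the path's two ends; energies are electronic, at B3LYP-D3(BJ)/def2-SVP, in the gas phase, counted from the complex of the two partners. The barrier comes to 5.9 kcal/mol, the reaction energy to -36.6 kcal/mol. The saddle point in numbers: C5-O7 2.07 Å (bond order 0.30), O6-H7 1.51 Å (bond order 0.25) and O7-H7 1.06 Å (bond order 0.63). 20%: so far, on the mean, the three forming and breaking bonds have come at the saddle point; over 79 steps of the class, computed alike, the median is 27%, and the middle eight tenths run from 20% to 32%: this step lies at the lower edge of that span, within a point of its end. Of these steps the half with a reaction energy of -31.0 kcal/mol or under has its saddle points at a median of 23%, the other half at 29%: in this class the bonds have come less far at the saddle points of the more downhill steps; this step is of the more downhill half. Three classes computed alike, in the order of their median reaction energies, each with that median and with the median of how far the bonds have come at its saddle points: a retro-Diels-Alder loss of carbon dioxide from the bicyclic adduct of a 2-pyrone and an alkyne, 372 steps: -53.4 kcal/mol, 39%; this step's class, 79 steps: -31.0 kcal/mol, 27%; a [1,7]-sigmatropic hydrogen shift, 381 steps: -0.7 kcal/mol, 50%. In this step's class the bonds have come within 7 points of the class's median in eight of ten or more of the steps: so much to allow for on a next step of the class; less far the more downhill that next step is.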